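At the reactant end of the path two separate molecules lie side by side in a complex, and every bond is still as drawn. One partner is `[CH:2]#[N+:1][NH-:3]`, a chain of three heavy atoms. Its terminal carbon C2 carries one hydrogen and is drawn with a triple bond to N1. The central N1 bears the formal positive charge, and the terminal N3, with one hydrogen, bears the formal negative charge. The other partner is `C[C:4](CO)=[CH2:8]`, an alkene. Its inner carbon C4 carries a methyl group and a hydroxymethyl group, and its outer carbon C8 is a plain methylene end. The product is `C[C@:4]1(CO)[CH:2]=[N:1][NH:3][CH2:8]1`, a ring of five atoms as drawn, in which C4 has four different neighbours and has become a stereocentre.

Comparison of the two ends of the path gives the list of changes. C2-C4 forms, and it joins the carbon end of the three-atom chain to the substituted carbon of the alkene. N3-C8 forms, and it joins the nitrogen end to the methylene carbon. C2-N1 drops to a double bond. C4-C8 drops to a single bond. No bond is drawn as breaking, so the ring closes by addition alone, and the reacting atoms C2, N1, N3, C8 and C4 form a ring of five atoms at the transition state.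

The drawings leave several questions open. How long are the two new bonds at successive points of the path, and what bond order does each carry there? Where along the stretch of bond change does the transition state lie? How high is the barrier? Does the path hold any intermediate stop between the complex and the ring?

Two conventions are needed to read the answers. For the energies, what follows is electronic energy at B3LYP-D3(BJ)/def2-SVP in the gas phase wherever nothing else is named, with each barrier counted from the complex of the two partners. For the bonds, bond orders are Wiberg bond orders in the IAO basis.

The place to look at initially is the pair of gaps between the ends of the two partners, carbon to carbon and nitrogen to carbon. In the computed path, 24% into the stretch of the path in which the bonds change, the electronic energy at B3LYP-D3(BJ)/def2-SVP in the gas phase stands at 11.5 kcal/mol above the complex of the two partners; C2-C4 is 2.41 Å long (bond order 0.17), N3-C8 is 2.48 Å long (0.16).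

The next thing to locate is the top of the profile. According to the calculation, the transition state lies at 33% of the stretch of the path in which the bonds change, and judged by how far the bond changes have come, the transition state is early. The climb to this point is a barrier in electronic energy above the complex of the two partners at B3LYP-D3(BJ)/def2-SVP in the gas phase that comes to 12.3 kcal/mol. A single-point energy on the same geometries yields a barrier in electronic energy above the complex of the two partners at ωB97M-V/def2-TZVP//B3LYP-D3(BJ)/def2-SVP in the gas phase that comes to 13.7 kcal/mol.

Beyond the top, the same two contacts are followed again, now with attention to the energy on the product side of the saddle and to the bond order that each contact has reached. There, 51% into the stretch of the path in which the bonds change, the electronic energy at B3LYP-D3(BJ)/def2-SVP in the gas phase stands at 7.5 kcal/mol above the complex of the two partners; C2-C4 is 2.07 Å long (bond order 0.52), N3-C8 is 2.23 Å long (0.47).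

How far along does each new bond reach the midpoint of its own change? For the carbon-carbon contact, C2-C4 is half changed at 49% of the stretch of the path in which the bonds change. For the nitrogen-carbon contact, N3-C8 is half changed at 53% of that stretch.

The remaining question concerns a possible stop on the way to the ring, and on this the calculation finds that the path runs in one stage.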